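Notes to self, step as drawn: `C[C:2]([CH3:7])=[CH:1][N-:9][N+:10]#[C:6]c1ccc(Cl)cc1>>C[C:2](=[CH2:7])/[CH:1]=[N:9]\[N:10]=[CH:6]\c1ccc(Cl)cc1`. Groups first: C6, the nitrile carbon, carries the para-chlorophenyl group and is bonded to N10. C7 is one of the two methyl groups on C2, and C2 is double-bonded to C1, which bears one hydrogen and is bonded to N9. The step drawn here, read from left to right, is a [1,6] shift of hydrogen from a methyl group, cis to the dipole on the far carbon of the vinyl group, to the nitrile carbon of an N-vinyl nitrile imine, giving an azine. This shift is one of two rival steps of this nitrile imine, and this calculation does not show it to beat the other, ring closure to a 4H-pyrazole.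

Now the bonds. H7 passes from C7 to C6: the C7-H7 bond breaks and the H7-C6 bond forms. C7 starts as a methyl carbon and ends as a methylene end, and C7-C2 rises to a double bond. C2-C1 drops to a single bond. C1-N9 rises to a double bond. N10-C6 is drawn triple in the reactant and double in the product, where C6 bears the former H7 beside its aryl group. The reactant has a formal negative charge on N9 and a formal positive charge on N10. The azine is drawn with no formal charges.

All barriers rest on electronic energies from B3LYP-D3(BJ)/def2-SVP; the geometries are those optimised in the gas phase, and a solvent model enters by single-point energies on them; the zero of every barrier is the reactant at its lowest located minimum. The barrier of this step is 21.1 kcal/mol in the gas phase, 20.8 kcal/mol in a conductor-like polarizable continuum model of acetonitrile, and the shift is -0.3 kcal/mol. With 99 steps of this class counted, a median shift of -0.7 kcal/mol is found, and a span of -1.1 kcal/mol to -0.3 kcal/mol for eight of ten; this step is one of the counted; it lies at the upper edge of that span. Where a further step of this class comes in, to get the barrier in the conductor-like model of acetonitrile, take 0.7 kcal/mol off the one in the gas phase; the margin on that is 0.4 kcal/mol (so far does the span reach from its median); the margin is on the shift alone, not on how true the continuum model is; at 0.4 kcal/mol the margin is over half of the median's 0.7 kcal/mol: the rule says which way the barrier shifts rather than how far. On the present step 21.1 kcal/mol less 0.7 kcal/mol comes out at 20.4 kcal/mol; the barrier computed in the conductor-like model of acetonitrile is 20.8 kcal/mol; the gap, 0.4 kcal/mol, lies inside the margin; the barrier in the gas phase, left as it is, lies 0.3 kcal/mol from the value computed in the conductor-like model of acetonitrile: nearer than the rule's estimate.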